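What did the forecaster have to go on? It had the drawn structures, the list of bonds that change, and the name of the method; it had no number from the calculation. The reactant is `C[C@H]1CN[C@H:9]1[C:7]#[N:6]`, a four-membered ring holding one nitrogen, with a methyl group on one ring carbon and a cyano group on the neighbouring ring carbon C9. The product is `[C-]#[N+][C@@H]1NC[C@@H]1C`, in which the same two-atom unit is attached through its other end. With labels the step reads `C[C@H]1CN[C@H:9]1[C:7]#[N:6]>>C[C@H]1CN[C@H:9]1[N+:6]#[C-:7]`. C9-C7 breaks and C9-N6 forms, and the three reacting atoms make a three-membered ring at the transition state.

What would one have to know to guess a barrier here? The forecaster pictured C9 above the middle of the triple bond, held by both ends at once. It reasoned that such an arrangement would amount to a beginning cation at C9 beside a cyanide anion, and that this should be costly. The forecaster argued that the lone pair of the ring nitrogen next to C9 could feed the emptying orbital at C9, so the barrier should come down relative to a simple alkyl case. The forecaster thought that the small ring would resist flattening at C9, so that this help would be only partial. On the position of the transition state, the forecaster reasoned that the product should lie above the reactant and that the saddle point should therefore lean toward the product side. From that it expected C9 to stand closer to N6 than to C7, with both distances stretched beyond ordinary single bonds.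

How long are the two bonds where they are intact? The calculation gives C9-C7 measuring 1.47 Å at the reactant end of the path, and C9-N6 measuring 1.43 Å at the product end of the path. And at the saddle point? There the calculation finds lengths of 2.34 Å for C9-N6 and 2.32 Å for C9-C7 at the transition state.

How much bonding is left in that triangle? One convention is needed here: the charges are IAO charges and the bond orders are of Wiberg's kind, in the IAO basis, at B3LYP-D3(BJ)/def2-SVP. The calculation gives C9-C7 with a bond order of 0.23 at the transition state and C9-N6 with a bond order of 0.18. Counted as progress, C9-C7 stands at 80% of its change in bond order, while C9-N6 stands at 17% of its change in bond order. On the sequence, along the path C9-N6 lags behind C9-C7, and the path runs in one stage.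

Where does the charge sit? At the start the calculation puts -0.03 e on C9 at the reactant end of the path and 0.10 e on C7. At the saddle point it puts 0.13 e on C9 at the transition state, -0.29 e on C7 and -0.35 e on N6.

How high is the climb? For the energies, the level is ωB97M-V/def2-TZVP//B3LYP-D3(BJ)/def2-SVP in the gas phase and the energies are given in electronic energy, unless something else is named; a barrier is counted from the minimum at the reactant end of the path. The calculation gives a 50.3 kcal/mol barrier in electronic energy above the minimum at the reactant end of the path at ωB97M-V/def2-TZVP//B3LYP-D3(BJ)/def2-SVP in the gas phase. Across the whole step it gives a reaction energy of 16.9 kcal/mol in electronic energy between the minima at the two ends of the path at ωB97M-V/def2-TZVP//B3LYP-D3(BJ)/def2-SVP in the gas phase.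

Now the guesses, one at a time. On the barrier: the blind forecast of 52.0 kcal/mol for the barrier in electronic energy above the minimum at the reactant end of the path at ωB97M-V/def2-TZVP//B3LYP-D3(BJ)/def2-SVP in the gas phase came out 1.7 kcal/mol too high, which counts as a hit. On the forming bond: the blind forecast of 1.85 Å for C9-N6 at the transition state came out 0.49 Å too short. On the breaking bond: the forecast of 1.95 Å for C9-C7 came out 0.37 Å too short. On the place of the saddle point along the path: the blind forecast that the transition state would be late does not hold: the transition state is central.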